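Which bonds have to be made and broken in `C/[CH:4]=[CH:7]\N.C=[CH:6][NH:1]O>>C=[CH:6][C@@H:4](C)[C@@H:7](N)[NH:1]O`? The steps of one class all share one pattern of changing bonds between the same elements; in this step a carbon-carbon bond forms, a carbon-nitrogen bond forms, a carbon-nitrogen bond breaks and a carbon-carbon double bond becomes a single bond; the members are steps that start from two molecules, taken from a public data set and computed anew. Of a structure only the changing bonds, and which of them have an atom in common, decide on membership; 10 non-hydrogen atoms is the largest member's size.

What are the two molecules? One, `C/[CH:4]=[CH:7]\N`, has its double bond between C4 and C7. C4 bears a methyl group and a hydrogen, C7 bears an amino group and a hydrogen, and the methyl and amino groups stand cis across the double bond as drawn. The other, `C=[CH:6][NH:1]O`, is a vinyl group on nitrogen. Its C6 bears a hydrogen, is double-bonded to a terminal methylene and has a single bond to N1. N1 bears a hydrogen and a hydroxy group.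

Which atoms change partners? C4-C6 forms, a new bond from the methyl-bearing alkene carbon to the vinyl carbon. C7-N1 forms, a new bond from the amino-bearing alkene carbon to the nitrogen of the other molecule. N1-C6 breaks, and C7-C4 drops to a single bond.

What do the reacting atoms make at the saddle point? There, C4, C6, N1 and C7 are the members of a ring of four atoms.

What does the product carry? In `C=[CH:6][C@@H:4](C)[C@@H:7](N)[NH:1]O`, C4 bears the vinyl group, the methyl group and a hydrogen, and C7 bears the amino group, the hydroxy-bearing N1 and a hydrogen. Both are stereocentres as drawn.

B3LYP-D3(BJ)/def2-SVP for energies, geometries and harmonic frequencies alike, ideal gases at 298.15 K and 1 atm each; in this class two molecules meet at the saddle point, and barriers count from the separated molecules. To the electronic barrier are added the changes in zero-point energy and thermal enthalpy and the entropy term, which is minus the temperature times the change in entropy. For this step the calculation gives 47.7 kcal/mol in electronic energy and 62.4 kcal/mol in free energy: its correction is +14.7 kcal/mol. +14.6 kcal/mol is the entropy term by itself: where two molecules moved and turned freely, one unit does so at the saddle point, and the rest has become vibration. Over 210 counted steps of the class: a median correction of +14.1 kcal/mol, +12.6 kcal/mol to +15.5 kcal/mol for four in five; this step's correction lies inside that range. A margin of 1.5 kcal/mol around the electronic barrier plus 14.1 kcal/mol took in at least four in five of these steps: keep it for a further step. Here: 47.7 kcal/mol plus 14.1 kcal/mol makes 61.8 kcal/mol, against 62.4 kcal/mol computed: 0.6 kcal/mol apart, inside the margin.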